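I start with `CC(C)(C)/[N:3]=[N:7]/[C:5](=O)[OH:8]` and read what sits where. N3 carries the tert-butyl group and is double-bonded to N7. N7 is joined to C5, the carbon of a carboxylic acid group. C5 bears a carbonyl oxygen and the hydroxyl oxygen O8.

Now the product, `CC(C)(C)[N:3]([OH:8])[N:7]=[C:5]=O`. O8, still with its hydrogen, stands on N3. C5 has kept only the carbonyl oxygen and is double-bonded to N7. I write the step with its labels: `CC(C)(C)/[N:3]=[N:7]/[C:5](=O)[OH:8]>>CC(C)(C)[N:3]([N:7]=[C:5]=O)[OH:8]`.

I go through the bonds one at a time. O8-N3 forms. C5-O8 breaks. N3-N7 drops to a single bond. C5-N7 rises to a double bond. The hydroxyl group moves as a whole from carbon to the nitrogen two atoms along.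

Which atoms take part? N3, N7, C5 and O8. At the saddle point these reacting atoms form a ring of four atoms. I commit to that picture and move on.

The saddle point and the minima on both sides of it were optimised at B3LYP-D3(BJ)/def2-SVP. The other levels are single points on those geometries. Before any energy I fix the convention: what follows is electronic energy at B3LYP-D3(BJ)/def2-SVP in the gas phase wherever nothing else is named, with each barrier counted from the minimum at the reactant end of the path.

My questions are these. How high is the barrier for this hydroxyl shift? How does the number differ when the dispersion term is left out? What does it become at ωB97M-V/def2-TZVP?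

I take the shifts before the barriers. The dispersion term comes as the opening item, and at B3LYP-D3(BJ)/def2-SVP, in electronic energy, the D3(BJ) dispersion term lowers the barrier, counted from the minimum at the reactant end of the path, by 1.3 kcal/mol. Next comes the level with the other functional and the other basis set, where in electronic energy in the gas phase, the change from B3LYP-D3(BJ)/def2-SVP to ωB97M-V/def2-TZVP//B3LYP-D3(BJ)/def2-SVP raises the barrier, counted from the minimum at the reactant end of the path, by 4.6 kcal/mol.

Now the barriers themselves, in the same order of levels. At the geometry's own level the calculation finds a barrier of 66.3 kcal/mol in electronic energy above the minimum at the reactant end of the path at B3LYP-D3(BJ)/def2-SVP in the gas phase. With the dispersion term left out, the single points give a barrier of 67.7 kcal/mol in electronic energy above the minimum at the reactant end of the path at B3LYP/def2-SVP//B3LYP-D3(BJ)/def2-SVP in the gas phase. The third level returns a barrier of 70.9 kcal/mol in electronic energy above the minimum at the reactant end of the path at ωB97M-V/def2-TZVP//B3LYP-D3(BJ)/def2-SVP in the gas phase.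

One question is left. Where does the product minimum lie relative to the reactant minimum? At the geometry's own level the step has a 34.6 kcal/mol reaction energy in electronic energy between the minima at the two ends of the path at B3LYP-D3(BJ)/def2-SVP in the gas phase. The single points with the dispersion term left out yield a 35.8 kcal/mol reaction energy in electronic energy between the minima at the two ends of the path at B3LYP/def2-SVP//B3LYP-D3(BJ)/def2-SVP in the gas phase. For the third level I note a 37.9 kcal/mol reaction energy in electronic energy between the minima at the two ends of the path at ωB97M-V/def2-TZVP//B3LYP-D3(BJ)/def2-SVP in the gas phase.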